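`O=[N+]([O-])c1cccc([C:1]2=[C:4](C(F)(F)F)[CH2:2][C:6](=[O:9])[CH2:3]2)c1`

C3-C6 and C2-C6 are the bonds that have to break in `O=[N+]([O-])c1cccc([C:1]2=[C:4](C(F)(F)F)[CH2:2][C:6](=[O:9])[CH2:3]2)c1>>[O+:9]#[C-:6].O=[N+]([O-])c1cccc([C:1](=[CH2:3])[C:4](C(F)(F)F)=[CH2:2])c1`, and no bond has to be made between atoms that stand apart on the left. The step drawn here, read from left to right, is a cheletropic loss of carbon monoxide from a cyclic ketone to a diene. The reactant holds a five-membered ring, which runs C1, C4, C2, C6, C3 and back to C1. C6 is the carbonyl carbon, with O9 joined to it by a double bond, and its two ring neighbours, C2 and C3, are methylene carbons. C1 and C4 share the carbon-carbon double bond of the ring. C1 carries a phenyl ring with a nitro group meta to the point of attachment, and C4 carries the trifluoromethyl group. On the product side stand two separate molecules. One is carbon monoxide, made up of C6 and O9 alone, drawn with a triple bond, a formal positive charge on O9 and a formal negative charge on C6. C6 has C2, C3 and O9 as neighbours on the left and O9 alone on the right. The other molecule is an open-chain diene, in which C3 and C2 are the two terminal methylene ends and C1 and C4 are the inner carbons. C3-C1 rises to a double bond. C4-C2 rises to a double bond. C1-C4 drops to a single bond. The two levels differ in how the energy is computed, not in the structures: the geometries are those of B3LYP-D3(BJ)/def2-SVP; the comparison is of electronic energies in the gas phase; a reaction energy is the difference between the separate, relaxed molecules of the two sides. For this step the calculation gives a reaction energy of 29.1 kcal/mol at B3LYP/def2-SVP and of 32.1 kcal/mol at B3LYP-D3(BJ)/def2-SVP, a shift of +3.0 kcal/mol. Among the 454 steps counted for this class, the same change of level shifts the reaction energy by +3.7 kcal/mol in the median, by +2.7 kcal/mol to +4.2 kcal/mol in eight of ten; this step is among those counted and lies inside that span. As to a further step of the class, add 3.7 kcal/mol to the value at B3LYP/def2-SVP, and the result estimates that step's reaction energy at B3LYP-D3(BJ)/def2-SVP, usually to within 1.0 kcal/mol (how far that span reaches from its median); that margin is on the change of level alone. On this step: 29.1 kcal/mol plus 3.7 kcal/mol gives 32.8 kcal/mol; at B3LYP-D3(BJ)/def2-SVP the calculation gives 32.1 kcal/mol; the difference, 0.7 kcal/mol, is inside the margin.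

How often such an estimate holds was counted on some computed cases of the class; for further cases it may hold less often.

This step's reaction energy is better taken from ωB97M-V/def2-TZVP, which on the same geometries gives +25.6 kcal/mol.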